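What changes in `COC(=O)[N-:1][N+:8](C)=[CH2:7].O=C[CH:9]=[CH2:6]>>COC(=O)[N:1]1[N:8](C)[CH2:7][C@H:9](C=O)[CH2:6]1`, and how do I read its reaction energy?

Two bonds have to be made: C7-C9 and N1-C6. C7-N8 drops to a single bond, and C9-C6 drops to a single bond as well. No bond is lost altogether.

The step drawn here, read from left to right, is a 1,3-dipolar cycloaddition of an azomethine imine to an alkene.

The azomethine imine is `[CH2:7]=[N+:8](C)[N-:1]C(=O)OC`. N8 carries a formal positive charge and a methyl group, and its double bond runs to C7, a methylene end. N1 carries the formal negative charge and a methoxycarbonyl group. The alkene is `[CH2:6]=[CH:9]C=O`, an aldehyde in which C9 bears the formyl group and C6 is a methylene end.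

The product, `COC(=O)[N:1]1[CH2:6][C@@H:9](C=O)[CH2:7][N:8]1C`, is a single neutral molecule built on a saturated five-membered ring with two neighbouring nitrogen atoms. Neither nitrogen has a formal charge on this side of the drawing. The methylene end C7 bonds to the formyl-bearing C9, and the negatively charged N1 bonds to the methylene end C6. That pairing places the formyl group on the ring carbon C9, between two ring methylene groups, and C9 is drawn as a stereocentre in the product.

The class is one in which two molecules become one; both reaction energies are differences between the separate, relaxed molecules of the two sides, product side less reactant side; geometries, harmonic frequencies and energies are all computed at B3LYP-D3(BJ)/def2-SVP in the gas phase. A correction of +4.4 kcal/mol leads from this step's reaction energy of -47.2 kcal/mol in electronic energy to -42.8 kcal/mol with zero-point energy. Every vibration keeps some energy even at absolute zero, its zero-point energy; where two molecules join, part of their translation and rotation turns into new vibrations, which add to the product side's zero-point energy. For the 22,029 computed steps of whatever class in which two molecules become one, the largest with 28 non-hydrogen atoms, the correction has a median of +4.5 kcal/mol, and four in five lie between +3.4 kcal/mol and +5.6 kcal/mol; for a similar step of a class not counted here: add 4.5 kcal/mol to its electronic reaction energy; margin 1.1 kcal/mol. That margin comes from the classes counted, most of them cycloadditions, and holds less often outside them. Counting this class alone, 238 steps give a median correction of +4.7 kcal/mol, four in five between +4.3 kcal/mol and +5.1 kcal/mol; the step told here stands inside that range. On a further step of the class the estimate of the reaction energy with zero-point energy is its electronic reaction energy plus 4.7 kcal/mol, give or take 0.4 kcal/mol, as far as that range reaches from the median; the margins told here describe the correction's spread, not the reaction energy's accuracy. This step by the coarser rule: -42.7 kcal/mol, against -42.8 kcal/mol from the calculation, a gap of 0.1 kcal/mol, inside that rule's margin of 1.1 kcal/mol. Worked with the class's median, -47.2 kcal/mol plus 4.7 kcal/mol comes to -42.5 kcal/mol, 0.3 kcal/mol from the computed -42.8 kcal/mol, inside the class's margin of 0.4 kcal/mol; of the two the rule by the count of molecules lands nearer.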